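`C[N:8]([NH:2]N)[CH2:5][CH:6](C)C`

A ring of five reacting atoms, C5, N8, N2, H2 and C6, stands at the saddle point of the step `C[N:8]([NH:2]N)[CH2:5][CH:6](C)C>>C/[N+:8](=[N:2]/N)[CH2-:5].C[CH2:6]C`. A class here gathers steps in which the same bonds change; in this step a carbon-hydrogen bond forms, a carbon-carbon bond breaks, a hydrogen-nitrogen bond breaks and a nitrogen-nitrogen single bond becomes a double bond; its fellow members are steps that start from one molecule, from a public data set, recomputed here. The class takes in which changing bonds share an atom and leaves out all else in a structure; in size the members go up to 10 non-hydrogen atoms.

The reactant `C[CH:6](C)[CH2:5][N:8](C)[NH:2]N` is a neutral open-chain molecule built on a row of three nitrogen atoms. N8, at one end of that row, carries a methyl group and an isobutyl group. The methylene carbon of the isobutyl group is C5, bonded to N8 and to C6 and bearing two hydrogens. C6 is the methine carbon, with two methyl groups and one hydrogen of its own. The central nitrogen, N2, is bonded to N8 and to the terminal amino group, and it bears H2. C6 lies three bonds from N2, through C5 and N8.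

In this step the C6-C5 bond breaks and the N2-H2 bond breaks, and the one molecule becomes two. What is new in propane, `C[CH2:6]C`, is the C6-H2 bond: C6 now bears two methyl groups and two hydrogens. In `[CH2-:5]/[N+:8](C)=[N:2]\N`, N8-N2 rises to a double bond. N2 carries the terminal amino group as its sole substituent, N8 has the formal positive charge and keeps its bond to the methyl group, and C5 is a methylene end with the formal negative charge.

Measured from the minimum at the reactant end of the path, the two barriers share one level, B3LYP-D3(BJ)/def2-SVP, which also gave geometries and harmonic frequencies; the gas counts as ideal, 1 atm, 298.15 K; in this class one molecule passes through the saddle point. A free energy of activation holds more than the electronic barrier: the changes in zero-point energy and thermal enthalpy, and the entropy change times minus the temperature. In free energy the barrier of this step reads 63.8 kcal/mol, in electronic energy 69.4 kcal/mol: they differ by the correction, -5.6 kcal/mol. Taken alone the entropy term amounts to -0.2 kcal/mol; with one molecule, translation is kept and rotation nearly so, and what changes is vibration. -5.5 kcal/mol is the median correction over 51 of the class's steps, and -6.5 kcal/mol to -4.6 kcal/mol holds four in five of them; the step told here lies inside that range. A margin of 1.0 kcal/mol around the electronic barrier less 5.5 kcal/mol took in at least four in five of these steps: keep it for a further step. Tried on this step: 69.4 kcal/mol with 5.5 kcal/mol taken off comes to 63.9 kcal/mol; the calculation gives 63.8 kcal/mol: 0.1 kcal/mol off, inside the margin.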